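I start with the drawing. The ring of `[cH:5]1[cH:8][n:6][n:7][cH:9][n:4]1` has six atoms, three of them nitrogen. C8 has C5 and N6 as neighbours, and C9 has N4 and N7. Each of the two carries one hydrogen. In `[CH2:10]=[CH:2]CC(C)C`, C2 carries the branched alkyl chain and C10 is a methylene end. Two bonds form: C8-C2 and C9-C10. C2-C10 drops to a single bond. N6-N7 rises to a double bond. The product is a bicycle.

How high should the climb be? The forecaster reasoned that the ring with its three nitrogens would be a good acceptor and that the plain alkene would leave a moderate mismatch. Breaking up the ring should cost energy at the transition state. The forecaster thought the weak aromatic stabilisation of the ring would limit that penalty. It concluded that the barrier would be that of an ordinary cycloaddition between an aromatic heterodiene and a plain alkene. Two sigma bonds replacing two pi bonds should release a good deal of energy. The forecaster reasoned that the lost ring stabilisation would offset a good part of that. It concluded that the reaction energy would be moderately negative.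

Now I need numbers. The level is ωB97M-V/def2-TZVP//B3LYP-D3(BJ)/def2-SVP in the gas phase and the energies are given in electronic energy, unless something else is named; a barrier is counted from the separated molecules. For this saddle point the calculation gives a barrier in electronic energy above the separated molecules at ωB97M-V/def2-TZVP//B3LYP-D3(BJ)/def2-SVP in the gas phase that comes to 19.3 kcal/mol. The blind forecast of 26.0 kcal/mol for the barrier in electronic energy above the separated molecules at ωB97M-V/def2-TZVP//B3LYP-D3(BJ)/def2-SVP in the gas phase was 6.7 kcal/mol too high. Between the two sides of the step I have a reaction energy in electronic energy between the separate, relaxed molecules of the two sides at ωB97M-V/def2-TZVP//B3LYP-D3(BJ)/def2-SVP in the gas phase that comes to -19.5 kcal/mol. The blind forecast of -14.0 kcal/mol for the reaction energy in electronic energy between the separate, relaxed molecules of the two sides at ωB97M-V/def2-TZVP//B3LYP-D3(BJ)/def2-SVP in the gas phase was 5.5 kcal/mol too high.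

Next I take the kinds of energy, one at a time. With zero-point energy I have a barrier in electronic energy with zero-point energy above the separated molecules at ωB97M-V/def2-TZVP//B3LYP-D3(BJ)/def2-SVP in the gas phase that comes to 21.2 kcal/mol. Going from electronic energy to electronic energy with zero-point energy at B3LYP-D3(BJ)/def2-SVP in the gas phase raises the barrier, counted from the separated molecules, by 1.9 kcal/mol. Enthalpy comes next, as a barrier in enthalpy above the separated molecules at ωB97M-V/def2-TZVP//B3LYP-D3(BJ)/def2-SVP in the gas phase that comes to 20.3 kcal/mol. Going from electronic energy to enthalpy at B3LYP-D3(BJ)/def2-SVP in the gas phase moves the barrier, counted from the separated molecules, by 1.0 kcal/mol, which counts as about the same. For free energy with harmonic modes I write a barrier in free energy (harmonic, 1 atm) above the separated molecules at ωB97M-V/def2-TZVP//B3LYP-D3(BJ)/def2-SVP in the gas phase that comes to 34.6 kcal/mol. Going from electronic energy to free energy (harmonic, 1 atm) at B3LYP-D3(BJ)/def2-SVP in the gas phase raises the barrier, counted from the separated molecules, by 15.3 kcal/mol.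

The treatment of low modes after Grimme gives each vibration an entropy between that of a harmonic oscillator and that of a free rotor, closer to the rotor the softer the vibration, while zero-point energy and enthalpy stay harmonic. With it I write a barrier in free energy (low modes after Grimme, 1 atm) above the separated molecules at ωB97M-V/def2-TZVP//B3LYP-D3(BJ)/def2-SVP in the gas phase that comes to 35.1 kcal/mol. Going from electronic energy to free energy (low modes after Grimme, 1 atm) at B3LYP-D3(BJ)/def2-SVP in the gas phase raises the barrier, counted from the separated molecules, by 15.7 kcal/mol.

The standard state is the last choice. On the molar scale the harmonic treatment gives a barrier in free energy (harmonic, 1 M) above the separated molecules at ωB97M-V/def2-TZVP//B3LYP-D3(BJ)/def2-SVP in the gas phase that comes to 32.7 kcal/mol. Going from electronic energy to free energy (harmonic, 1 M) at B3LYP-D3(BJ)/def2-SVP in the gas phase raises the barrier, counted from the separated molecules, by 13.4 kcal/mol. The Grimme treatment there gives a barrier in free energy (low modes after Grimme, 1 M) above the separated molecules at ωB97M-V/def2-TZVP//B3LYP-D3(BJ)/def2-SVP in the gas phase that comes to 33.2 kcal/mol. Going from electronic energy to free energy (low modes after Grimme, 1 M) at B3LYP-D3(BJ)/def2-SVP in the gas phase raises the barrier, counted from the separated molecules, by 13.8 kcal/mol.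

Now I keep the geometries and change the method. The barrier in electronic energy above the separated molecules in the gas phase, always with the saddle point and the minima on both sides as optimised at B3LYP-D3(BJ)/def2-SVP, comes to 15.9 kcal/mol at B3LYP-D3(BJ)/def2-SVP, 15.0 kcal/mol at B3LYP-D3(BJ)/6-31G(d), 19.3 kcal/mol at ωB97X-D/6-311+G(d,p), 18.4 kcal/mol at ωB97X-D/def2-SVP and 19.3 kcal/mol at ωB97M-V/def2-TZVP. I take the shifts one by one. In electronic energy in the gas phase, the change from B3LYP-D3(BJ)/def2-SVP to B3LYP-D3(BJ)/6-31G(d)//B3LYP-D3(BJ)/def2-SVP moves the barrier, counted from the separated molecules, by 0.8 kcal/mol, which counts as about the same. Then, in electronic energy in the gas phase, the change from B3LYP-D3(BJ)/def2-SVP to ωB97X-D/def2-SVP//B3LYP-D3(BJ)/def2-SVP raises the barrier, counted from the separated molecules, by 2.5 kcal/mol. Finally, in electronic energy in the gas phase, the change from B3LYP-D3(BJ)/def2-SVP to ωB97X-D/6-311+G(d,p)//B3LYP-D3(BJ)/def2-SVP raises the barrier, counted from the separated molecules, by 3.5 kcal/mol.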